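Here is the step, and I want you to begin with the groups on and next to its reacting atoms: `C[Se@@:8]([CH2:4][C:9](C(F)(F)F)=[CH2:7])=[O:1]>>C[Se:8][O:1][CH2:7][C:9](C(F)(F)F)=[CH2:4]`. The step drawn here, read from left to right, is a [2,3]-sigmatropic rearrangement of an allylic sulfoxide or selenoxide (the Mislow-Evans type).

What does Se8 carry in the reactant? Three things: a methyl group, O1 through a double bond, and the methylene carbon C4. The methyl group takes part in none of the bond changes and stays on Se8 from left to right. The drawing also gives Se8 a stereo mark on the left, and the right side has none.

What stands next to C4? That carbon bears two hydrogens and is joined by a single bond to C9. C9 carries a trifluoromethyl group and no hydrogen, and a double bond joins it to C7, a methylene end with two hydrogens. The three carbons C4, C9 and C7 make a chain, with Se8 on one end and the free methylene on the other. The trifluoromethyl group stands on the middle carbon of that chain.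

Which bonds change? C7-O1 forms, and C4-Se8 breaks. C9-C4 rises to a double bond, C7-C9 drops to a single bond, and Se8-O1 drops to a single bond. That makes one bond formed, one broken, and three that change their order. At the saddle point the five reacting atoms O1, Se8, C4, C9 and C7 form a ring.

What is new in the product, `[CH2:4]=[C:9]([CH2:7][O:1][Se:8]C)C(F)(F)F`? O1 now links Se8 to C7, and C4 is now the methylene end of the alkene.

Gas phase, electronic energies, barriers from the reactant at its lowest located minimum; the geometries come from B3LYP-D3(BJ)/def2-SVP. At M06-2X/def2-TZVP this step's barrier is 15.1 kcal/mol, at ωB97M-V/def2-TZVP 15.1 kcal/mol: a move by 0.0 kcal/mol. For that change the class's median is +0.4 kcal/mol over 99 steps computed alike; eight of ten lie between -0.2 kcal/mol and +1.0 kcal/mol; this step lies inside that span. The class's median move, +0.4 kcal/mol, is small: what counts on a next step of this class computed alike is the allowance: the barrier at M06-2X/def2-TZVP with the median added came within 0.6 kcal/mol of the barrier at ωB97M-V/def2-TZVP in eight of ten or more of these steps. For this step too the sum came within the allowance: 15.5 kcal/mol, 0.4 kcal/mol from its barrier at ωB97M-V/def2-TZVP; with nothing added the two barriers lie 0.0 kcal/mol apart; this step is itself among the 99 steps counted.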